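`C=C[N:7]=[N+:5]=[N-:2].CCO[C:6](C)=[CH2:4]>>C=C[N:7]1[N:5]=[N:2][C@@:6](C)(OCC)[CH2:4]1`

`C=C[N:7]=[N+:5]=[N-:2].CO[C:6](C)=[CH2:4]>>C=C[N:7]1[N:5]=[N:2][C@@:6](C)(OC)[CH2:4]1`

Each of the two reactions drawn here, read from left to right, is a 1,3-dipolar cycloaddition of an azide to an alkene.

Same in the ethoxy member and the methoxy member: the azide, a chain of three nitrogens N7, N5, N2 with a vinyl group on N7, and the alkene skeleton, a methylene carbon C4 double-bonded to C6, with a methyl group on C6. N2 is the terminal nitrogen of the azide and carries the negative formal charge; N5 is the central one and carries the positive charge. The bond changes are the same in both: two new bonds form, N7-C4 and N2-C6, and no bond breaks as drawn. C4-C6 drops to a single bond, and N7-N5 drops to a single bond. The formal charges on N5 and N2 are gone in the drawn products. The one group that differs is the alkoxy group on C6: an ethoxy group in the ethoxy member, a methoxy group in the methoxy member. Its oxygen is bonded straight to C6, an end of the new N2-C6 bond, so the group sits directly on a reacting atom. Each product is a five-membered triazoline ring: N7 bonded to N5, N5 double-bonded to N2, N2 to C6, C6 to C4, C4 back to N7. The vinyl group stays on N7, and C6, drawn as a stereocentre, carries the methyl group and the alkoxy group.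

Which barrier is the lower is said only for gaps over 1.0 kcal/mol; the numbers compared are electronic energies in the gas phase; both members' barriers are counted from the separated molecules; one set of geometries, from B3LYP-D3(BJ)/def2-SVP, serves both levels.

At B3LYP-D3(BJ)/def2-SVP the barrier is 19.0 kcal/mol for the ethoxy member and 20.3 kcal/mol for the methoxy member: the two lie 1.3 kcal/mol apart, and the ethoxy member has the lower barrier.

For the ethoxy member the barrier at B3LYP-D3(BJ)/def2-TZVP is 22.8 kcal/mol, for the methoxy member it is 24.2 kcal/mol; the gap is 1.4 kcal/mol, and the lower barrier is the ethoxy member's.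

Between B3LYP-D3(BJ)/def2-SVP and B3LYP-D3(BJ)/def2-TZVP the two barriers move by +3.8 kcal/mol (the ethoxy member) and +3.9 kcal/mol (the methoxy member); taken as the methoxy member's barrier less the ethoxy member's, the gap is +1.3 kcal/mol at B3LYP-D3(BJ)/def2-SVP and +1.4 kcal/mol at B3LYP-D3(BJ)/def2-TZVP, a move of 0.1 kcal/mol.

Among 648 counted pairs that 640 reactions of the class form, the same change of level moves a barrier by 4.1 kcal/mol in the median and a pair's gap by 0.5 kcal/mol, sizes without sign; eight of ten gaps move by 1.0 kcal/mol or less; among the 382 pairs with a called gap at B3LYP-D3(BJ)/def2-SVP the order is the same at B3LYP-D3(BJ)/def2-TZVP for 316, the other way round for none and too close to call for 66; the count takes in this pair too.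

Where a further pair of the class comes in, carry the gap over from B3LYP-D3(BJ)/def2-SVP to B3LYP-D3(BJ)/def2-TZVP unchanged and allow 1.0 kcal/mol, which covers eight cases of ten; against a gap's 0.5 kcal/mol, a barrier's own median move is 4.1 kcal/mol: twice as much or more; what is counted is what the change of level does to a pair's gap, not the error of either level.

This pair's gap moves by 0.1 kcal/mol, within the allowance of 1.0 kcal/mol; the pair's order holds: the ethoxy member has the lower barrier at B3LYP-D3(BJ)/def2-SVP and at B3LYP-D3(BJ)/def2-TZVP.

How often such an estimate holds was counted on some computed cases of the class; for further cases it may hold less often.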